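Start with what sits where. The diene `C/[CH:9]=[CH:5]/[CH:6]=[CH2:2]` carries a methyl group on C9, and its other end, C2, is a methylene end. The aldehyde `Fc1ccccc1C[CH:8]=[O:4]` has its carbonyl carbon C8 bonded to O4, and C8 also carries a methylene group that leads to a fluorophenyl ring.

The two ends of the diene meet the two atoms of the carbonyl group, and a new ring closes. It has six atoms: C9, C5, C6, C2, O4 and C8. C5-C6 rises to a double bond, C9-C5 drops to a single bond, C6-C2 drops to a single bond, and C8-O4 drops to a single bond.

The fork lies in which end takes which atom. Ortho pairing, `C/[CH:9]=[CH:5]/[CH:6]=[CH2:2].Fc1ccccc1C[CH:8]=[O:4]>>C[C@H:9]1[CH:5]=[CH:6][CH2:2][O:4][C@H:8]1Cc1ccccc1F`: two bonds form, C9-C8 and C2-O4. Meta pairing, `C/[CH:9]=[CH:5]/[CH:6]=[CH2:2].Fc1ccccc1C[CH:8]=[O:4]>>C[C@@H:9]1[CH:5]=[CH:6][CH2:2][C@H:8](Cc2ccccc2F)[O:4]1`: two bonds form, C2-C8 and C9-O4. Each pairing goes by two names, endo and exo, with the same atoms joined under both. The four products differ as drawn: endo ortho gives `C[C@H]1C=CCO[C@H]1Cc1ccccc1F`, exo meta gives `C[C@@H]1C=CC[C@@H](Cc2ccccc2F)O1`, endo meta gives `C[C@@H]1C=CC[C@H](Cc2ccccc2F)O1` and exo ortho gives `C[C@H]1C=CCO[C@@H]1Cc1ccccc1F`.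

From the structures one would expect the pairing of the ends to count for the most. The forecaster reasoned that the methyl group on C9 would push nucleophilic character to the remote end C2. The forecaster judged that C8 would be the electrophilic end of the aldehyde, and it expected C2 to pair with C8 and O4 with C9. The ortho pairing would demand a bond between the methyl-bearing C9 and the benzyl-bearing C8, and that bond should be electronically mismatched. Both meta paths should then lie below both ortho paths. Within the meta pair the forecaster reasoned that the fluorophenyl ring of the endo path would fold over the diene and give some stabilization. Endo meta should then lie below exo meta. Within the ortho pair the forecaster pictured the endo benzyl on C8 pushed close to the methyl on C9, while the exo benzyl would swing clear. Exo ortho should then lie below endo ortho, and endo ortho should be the highest of the four.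

Energies are given in electronic energy at ωB97M-V/def2-TZVP//B3LYP-D3(BJ)/def2-SVP in the gas phase and a barrier is counted from the separated molecules, unless something else is named. The blind forecast that the barriers would rise in the order the endo meta path, the exo meta path, the exo ortho path and the endo ortho path holds as far as the calculation tells them apart: in rising order of the barrier in electronic energy above the separated molecules at ωB97M-V/def2-TZVP//B3LYP-D3(BJ)/def2-SVP in the gas phase: the endo meta path, 19.9 kcal/mol; the exo meta path, 21.3 kcal/mol; the exo ortho path, 25.8 kcal/mol, and the endo ortho path, 25.9 kcal/mol, about the same.

Now to the transition states, one path at a time. By bond order is meant the Wiberg bond order in the IAO basis, at B3LYP-D3(BJ)/def2-SVP. The ortho pairing under the endo name comes up now. C9-C8 has covered 47% of the way to its product bond order at the transition state of the endo ortho path, and C2-O4 has covered 38% of the way to its product bond order. Next, the meta pairing under the exo name. C2-C8 has covered 49% of the way to its product bond order at the transition state of the exo meta path, and C9-O4 has covered 33% of the way to its product bond order. Same pairing, endo name. C2-C8 has covered 52% of the way to its product bond order at the transition state of the endo meta path, and C9-O4 has covered 31% of the way to its product bond order. C2-C8 is further along than C9-O4 at the transition state of the endo meta path. That leaves exo ortho. C9-C8 has covered 46% of the way to its product bond order at the transition state of the exo ortho path, and C2-O4 has covered 39% of the way to its product bond order.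

Now the two meta paths, set against each other. The endo meta path is favoured over the exo meta path, of the paths computed, and the barrier in electronic energy above the separated molecules at ωB97M-V/def2-TZVP//B3LYP-D3(BJ)/def2-SVP in the gas phase of the exo meta path lies 1.4 kcal/mol above that of the endo meta path. Keeping the endo name and switching the pairing, the barrier in electronic energy above the separated molecules at ωB97M-V/def2-TZVP//B3LYP-D3(BJ)/def2-SVP in the gas phase of the endo meta path lies 6.0 kcal/mol below that of the endo ortho path. Switching both name and pairing, the barrier in electronic energy above the separated molecules at ωB97M-V/def2-TZVP//B3LYP-D3(BJ)/def2-SVP in the gas phase of the exo ortho path lies 5.9 kcal/mol above that of the endo meta path.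

Where do these saddle points sit along the path? The transition state is central in all four paths. How evenly do the two new bonds come in? In rising order of the synchronicity at the transition state: the endo meta path, 0.74; the exo meta path, 0.81; the endo ortho path, 0.90, and the exo ortho path, 0.92, about the same.

A second set of barriers comes from the geometry step. There the meta pair has a barrier on the endo meta path of 13.6 kcal/mol in electronic energy above the separated molecules at B3LYP-D3(BJ)/def2-SVP in the gas phase. Beside it stands a barrier on the exo meta path of 15.6 kcal/mol in electronic energy above the separated molecules at B3LYP-D3(BJ)/def2-SVP in the gas phase. The ortho pair has a barrier on the exo ortho path of 19.4 kcal/mol in electronic energy above the separated molecules at B3LYP-D3(BJ)/def2-SVP in the gas phase. Its partner comes to a barrier on the endo ortho path of 20.4 kcal/mol in electronic energy above the separated molecules at B3LYP-D3(BJ)/def2-SVP in the gas phase.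

Now the reaction energies. In rising order of the reaction energy in electronic energy between the separate, relaxed molecules of the two sides at ωB97M-V/def2-TZVP//B3LYP-D3(BJ)/def2-SVP in the gas phase: the endo meta path, -29.9 kcal/mol; the exo meta path, -28.8 kcal/mol; the exo ortho path, -27.1 kcal/mol, and the endo ortho path, -26.7 kcal/mol, about the same. Does the reaction energy go along with the barrier here?

Among the four paths, in every pair that differs in both, the lower barrier in electronic energy above the separated molecules at ωB97M-V/def2-TZVP//B3LYP-D3(BJ)/def2-SVP in the gas phase goes with the lower reaction energy between the separate, relaxed molecules of the two sides.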